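The frontier orbitals are where I start, and for that the two molecules need names: partner A is `[CH:3]#[C:5]C(C)(C)F`, which bears C3 and C5, and partner B is `C[S:1][OH:4]`, which bears S1, O4 and H4. In the calculation, partner A has the HOMO of partner A at -7.7 eV at B3LYP-D3(BJ)/def2-SVP and the LUMO of partner A at 0.5 eV at B3LYP-D3(BJ)/def2-SVP. Partner B has the HOMO of partner B at -6.1 eV at B3LYP-D3(BJ)/def2-SVP and the LUMO of partner B at -0.1 eV at B3LYP-D3(BJ)/def2-SVP. Which pairing of filled and empty orbitals is the one to look at? The gap from the HOMO of partner A to the LUMO of partner B at B3LYP-D3(BJ)/def2-SVP, 7.6 eV, is larger than the gap from the HOMO of partner B to the LUMO of partner A at B3LYP-D3(BJ)/def2-SVP, 6.6 eV.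

Now the drawing, atom by atom: `CC(C)(F)[C:5]#[CH:3].C[S:1][OH:4]>>CC(C)(F)[C:5](=[CH2:3])[S@:1](C)=[O:4]`. As drawn, from left to right, this step is a syn addition of a sulfenic acid to an alkyne over five centres, giving the vinyl sulfoxide.

Partner A is a terminal alkyne. C3 is the end carbon, and C5 carries a carbon bearing fluorine and two methyl groups. In partner B, S1 carries a methyl group and is bonded to O4, which bears H4. Two bonds form, C3-H4 and C5-S1, and O4-H4 breaks. Sulfur ends up on C5, next to the fluorinated carbon, and H4 ends up on the end carbon C3. That leaves several questions open. How long are these three bonds at the saddle point? How far has each one come? Which way does charge move, and what does it cost to bend each partner into shape?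

The optimised structure has C3-H4 at 1.54 Å and C5-S1 at 2.32 Å and O4-H4 at 1.11 Å at the transition state. For scale, the finished new bonds are C3-H4 measuring 1.10 Å at the product end of the path and C5-S1 measuring 1.85 Å. The bond that breaks starts as O4-H4 measuring 0.97 Å at the reactant end of the path.

Bond orders give a second ruler: by bond order is meant the Wiberg bond order in the IAO basis, by charge the IAO charge, at B3LYP-D3(BJ)/def2-SVP. On average the three forming and breaking bonds stand at 36% of their change in bond order at the transition state. At the transition state, C3-H4 is less advanced than C5-S1, and at the transition state, O4-H4 is less advanced than C5-S1. The saddle point is early, and the path runs in one stage.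

What happens to the charge on sulfur? The path opens with S1 with a charge of 0.33 e at the reactant end of the path, and the saddle point has S1 with a charge of 0.63 e at the transition state. At the end carbon of the alkyne, the same comparison sets C3 with a charge of -0.19 e at the reactant end of the path beside C3 with a charge of -0.36 e at the transition state.

Energies come next, and unless the sentence names something else, read every energy as electronic energy at PBE0-D3(BJ)/def2-SVP on geometries from B3LYP-D3(BJ)/def2-SVP in the gas phase and every barrier as measured from the complex of the two partners. What does the bending cost? The electronic distortion energy of partner A at B3LYP-D3(BJ)/def2-SVP in the gas phase, 18.9 kcal/mol, is larger than that of partner B, 12.1 kcal/mol. Against that cost stands an electronic interaction energy of -29.0 kcal/mol between the two distorted partners at the transition state at B3LYP-D3(BJ)/def2-SVP in the gas phase.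

How high is the climb? The calculation gives a barrier of 9.4 kcal/mol in electronic energy above the complex of the two partners at PBE0-D3(BJ)/def2-SVP//B3LYP-D3(BJ)/def2-SVP in the gas phase. And where does the step end? Last comes a reaction energy that comes to -24.3 kcal/mol in electronic energy between the minima at the two ends of the path at PBE0-D3(BJ)/def2-SVP//B3LYP-D3(BJ)/def2-SVP in the gas phase.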